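On seeing `CN(C)[C@@H]1[C@@H](C=O)[C@@H:2]2[N:3]=[N:9][C@H:8]1[CH:1]=[N:4]2>>CN(C)[C@@H]1[C@@H](C=O)[CH:2]=[N:4][CH:1]=[CH:8]1.[N:9]#[N:3]`, the forecaster thought of the driving force before anything else.

Reading the drawing for myself: C2 and C8 are the bridgeheads of a bicyclic skeleton, and three bridges of two atoms join them. One bridge is N3 and N9, doubly bonded to each other. Another is C1 and N4, also doubly bonded. The third is a pair of carbons, one bearing the dimethylamino group and bonded to C8, the other bearing the aldehyde group and bonded to C2. As drawn, from left to right, this step is a retro-Diels-Alder loss of dinitrogen from the bridged adduct of an azine and an alkene or allene. Two bonds break, C8-N9 and N3-C2, and the nitrogen bridge leaves as `N#N`. The ring left behind in `CN(C)[C@H]1[CH:8]=[CH:1][N:4]=[CH:2][C@@H]1C=O` has six members. In it C8-C1 rises to a double bond, C2-N4 rises to a double bond, and N4-C1 drops to a single bond. Neither the aldehyde group nor the dimethylamino group takes part in these changes as drawn.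

The forecaster reasoned that the strong triple bond of dinitrogen and the conjugated imine-alkene system of the new ring would make this loss strongly exothermic. The forecaster concluded that the transition state would be early and would resemble the reactant. Both breaking bonds should then be only moderately stretched, with the azo bond only partly shortened. The forecaster argued that the two bonds need not stretch equally. The forecaster mistakenly thought that the lone pair of the dimethylamino group might relay electron density toward a deficiency developing at C8, but the saturated carbon between them rules out such conjugation. The forecaster reasoned that N4 would take up the developing conjugation at C2 and offset the pull of the nearby aldehyde group. The forecaster expected N3-C2 to be the more stretched of the two, with C8-N9 lagging behind it. The forecaster judged that expelling nitrogen from this adduct should cost less than a comparable hydrocarbon fragmentation. It guessed a figure for the barrier from that comparison, and it guessed a length for each breaking bond.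

Now the calculation, energies first. Here the level is ωB97M-V/def2-TZVP//B3LYP-D3(BJ)/def2-SVP in the gas phase, energies are told in electronic energy and a barrier is measured from the reactant at its lowest located minimum, save where something else is named. The two sides of the drawing are separated by a reaction energy of -33.6 kcal/mol in electronic energy between the separate, relaxed molecules of the two sides at ωB97M-V/def2-TZVP//B3LYP-D3(BJ)/def2-SVP in the gas phase. The climb to the transition state comes out as a 13.0 kcal/mol barrier in electronic energy above the reactant at its lowest located minimum at ωB97M-V/def2-TZVP//B3LYP-D3(BJ)/def2-SVP in the gas phase. The blind forecast of 18.0 kcal/mol for the barrier in electronic energy above the reactant at its lowest located minimum at ωB97M-V/def2-TZVP//B3LYP-D3(BJ)/def2-SVP in the gas phase came out 5.0 kcal/mol too high.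

Next, the geometry. The reactant has C8-N9 at 1.50 Å at the reactant end of the path and N3-C2 at 1.50 Å. Moving to the transition state, the optimised structure has C8-N9 at 1.87 Å at the transition state. The forecast of 2.05 Å for C8-N9 came out 0.18 Å too long. At the other bridgehead the same structure has N3-C2 at 1.81 Å. The forecast of 2.25 Å for N3-C2 came out 0.44 Å too long. C8-N9 at the transition state, 1.87 Å, is longer than N3-C2, 1.81 Å. The forecast that N3-C2 would be the more stretched of the two does not hold.

The transition state carries a single imaginary frequency of 514i cm-1. C8-N9 makes up 56% of the stretching of the two breaking bonds in the imaginary mode, and N3-C2 makes up 44% of the stretching of the two breaking bonds in the imaginary mode. What does the whole path look like? The path has a single stage, and along the path C8-N9 and N3-C2 change together.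

Then the electrons. Charges are IAO charges and bond orders are Wiberg bond orders in the IAO basis, at B3LYP-D3(BJ)/def2-SVP. The two breaking bonds stand at a C8-N9 bond order of 0.55 at the transition state and an N3-C2 bond order of 0.57. The departing nitrogen pair shows an N9-N3 bond order of 2.35. In the ring that remains, the calculation has a C8-C1 bond order of 1.25, a C2-N4 bond order of 1.28 and an N4-C1 bond order of 1.58.

For the charges I want each atom's two values side by side. At the first bridgehead the calculation has a charge of -0.09 e on C8 at the reactant end of the path and a charge of -0.11 e on C8 at the transition state. Its nitrogen partner has a charge of -0.10 e on N9 at the reactant end of the path and a charge of -0.06 e on N9 at the transition state. The second nitrogen comes with a charge of -0.11 e on N3 at the reactant end of the path and a charge of -0.07 e on N3 at the transition state. The second bridgehead comes with a charge of 0.05 e on C2 at the reactant end of the path and a charge of 0.04 e on C2 at the transition state.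

How far along is each breaking bond? C8-N9 has made 42% of its change in bond order, and N3-C2 has made 39% of its change in bond order. The two breaking bonds have made 41% of their change in bond order on average. At the transition state, C8-N9 and N3-C2 are about equally far along. As for the position along the path, the blind forecast that the transition state would be early does not hold: the transition state is central.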